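Which bonds have to be made and broken in `COC(=O)[c:3]1[n:2][n:7][cH:5][n:9][n:11]1.Br[C:4]#[CH:1]>>COC(=O)[C@@:3]12[N:2]=[N:7][C@@H:5]([N:9]=[N:11]1)[CH:1]=[C:4]2Br`, and where does the barrier of this step stand among its class? C3-C4 and C5-C1 have to be made, and the drawing shows no bond broken. The step drawn here, read from left to right, is a Diels-Alder reaction of an azine with an alkyne. The azine is a six-membered ring of four nitrogens and two carbons, with C3 and C5 opposite each other, N2 and N7 on one side of the ring and N11 and N9 on the other. C3 bears the methyl ester group and C5 a hydrogen. The alkyne carries bromine on C4 and a hydrogen on C1. C4-C1 drops from a triple to a double bond. C3-N2, C3-N11, N7-C5 and N9-C5 drop to single bonds, while N2-N7 and N11-N9 rise to double bonds. New in the product is a bicyclic frame: C3 and C5 are its bridgeheads, and each now bears three ring bonds, with three two-atom bridges between them. Both barriers are electronic energies in the gas phase, counted from the separated molecules, on geometries from B3LYP-D3(BJ)/def2-SVP. 18.2 kcal/mol at M06-2X/def2-TZVP, 17.9 kcal/mol at ωB97M-V/def2-TZVP: this step's barrier moves by -0.3 kcal/mol between the two. Computed alike, 182 steps of its class show a median move of -0.2 kcal/mol; between -0.7 kcal/mol and +0.2 kcal/mol fall eight of ten moves: this step lies inside that span. Little comes from the class's median move, -0.2 kcal/mol, so look to the allowance; the ωB97M-V/def2-TZVP barrier of a next step computed alike is estimated from its M06-2X/def2-TZVP barrier by adding the class's median, and 0.5 kcal/mol is the allowance: no fewer than eight of ten counted steps lay within the allowance. By themselves this step's two barriers differ by 0.3 kcal/mol; the sum with the median, 18.0 kcal/mol, is 0.1 kcal/mol off, within the allowance. This step belongs to the 182 steps counted.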